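I begin with the bonds that form and break, and I draw the step first: `[RhH2+:6]<-1<-2(<-[OH:1]C)(<-[CH:7](=[CH2:8]1)[C@@H]1[O:4]C(c3ccc(C)cc3)=N[C@H]1Sc1ccccc1)<-[P:2](c1ccccc1)(c1ccccc1)CC[P:3]2(c1ccccc1)c1ccccc1>>[RhH+:6]<-1([C@H:7]([C@@H]2[O:4]C(c3ccc(cc3)C)=N[C@H]2Sc2ccccc2)[CH3:8])(<-[P:2](c2ccccc2)(CC[P:3]1(c1ccccc1)c1ccccc1)c1ccccc1)<-[OH:1]C`. Both geometries and energies were produced by OrbMol v2, a neural network potential. C8-H6 forms while Rh6-H6 and Rh6-C8 turn into an agostic contact. I name what I see before I touch any figure. The drawing shows an insertion of an alkene into one rhodium-hydrogen bond of a cationic dihydride. I go round the metal now. The ligands on Rh6 at the start include bis(diphenylphosphino)ethane and methanol. Another hydride stays on Rh6 from start to end, a bystander in this step. The alkene is C7-C8, held side-on by Rh6. C7 carries an oxazoline ring with O4 in it, a methylphenyl group on the carbon between O4 and the ring nitrogen, and a phenylthio group on the carbon beside that nitrogen. After the step, C7 stays on Rh6 as an alkyl carbon, and C8 ends as a methyl carbon. The system is a cation with one charge, computed without a counterion. The drawing leaves me with questions. Does the alkene have to swing round before H6 can reach C8? The alkene starts lined up with the bond from Rh6 to H6, so no turn is in the barrier. Do H6 and C8 let go of the metal once the step is over? The drawing omits it, but at the end H6 and C8 are still held by Rh6, an agostic contact. Does H1 on the methanol reach across to O4 of the ring? H1···O4 is 1.8 Å at all three points. Do other placements around Rh6 compete? Forms with the ligands rearranged were not computed. Now I walk the three points, starting with the atoms in motion. Rh6-H6 goes from 1.57 Å through 1.62 Å at the transition state to 1.89 Å. Rh6-C8 passes from 2.26 Å through 2.23 Å at the transition state to 2.35 Å. After the step C8-H6 reads 1.17 Å. No length is given for C8-H6 at the transition state, where the method is less sure. I turn to the alkene itself. Before the step C7-C8 is 1.37 Å, at the saddle point 1.42 Å, after the step 1.50 Å. Next comes the carbon that stays on the metal. Rh6-C7 moves from 2.14 Å at the transition state to 2.07 Å after the step. The chelating ligand answers as well. Rh6-P3 passes from 2.39 Å through 2.33 Å at the saddle point to 2.22 Å. Rh6-P2 passes from 2.26 Å before the step to 2.31 Å at the saddle point and to 2.35 Å after the step. The energies remain, and I want to be clear about what they hold. OrbMol v2 aims to copy ωB97M-V/def2-TZVPD; a small network taught at that level on like steps corrected its electronic energies. The electronic energies contain no zero-point energy, and a hydrogen moves in this step. Counting starts at the starting minimum, in gas-phase electronic energy. From there the step faces a 4.9 kcal/mol barrier. The barrier rests on one starting conformer. The second minimum sits 1.7 kcal/mol below the first. From that end I read a return barrier of 6.6 kcal/mol.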